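`O=[C:8]=[C:4](F)F.FC(F)C[C:2]#[CH:5]`

Let us start with the drawing and leave the energies aside for a moment. Take the molecule with the oxygen: C8 carries that oxygen and is double-bonded to C4, and C4 carries two fluorines. Now take the other molecule: C5 is the end of a triple bond and carries a hydrogen, while C2 carries a methylene, and that methylene leads on to a carbon with two fluorines of its own. Here is the step as drawn: `O=[C:8]=[C:4](F)F.FC(F)C[C:2]#[CH:5]>>O=[C:8]1[C:4](F)(F)[CH:5]=[C:2]1CC(F)F`. As drawn, from left to right, this step is a [2+2] cycloaddition of a ketene with an alkyne to a cyclobutenone.

Read the labels across the arrow. C4-C5 forms and C8-C2 forms, which gives two new bonds. C4-C8, double on the left, drops to a single bond. C2-C5 is triple on the left and double on the right. The product holds a four-membered ring.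

Now for our questions. How high is the climb to the saddle point between these two ends? From which starting point do you count it? And what becomes of the number when you keep the structures and change the level? You have one saddle point here, and you are going to meet several numbers for it.

Here the level is ωB97M-V/def2-TZVP//B3LYP-D3(BJ)/def2-SVP in the gas phase, energies are told in electronic energy and a barrier is measured from the separated molecules, save where something else is named. The calculation gives a barrier of 9.3 kcal/mol in electronic energy above the separated molecules at ωB97M-V/def2-TZVP//B3LYP-D3(BJ)/def2-SVP in the gas phase.

Where else can you start the count? The two partners form a complex at the reactant end of the path, and that minimum is a starting point of its own. Count from that complex and you have a barrier of 12.6 kcal/mol in electronic energy above the complex of the two partners at ωB97M-V/def2-TZVP//B3LYP-D3(BJ)/def2-SVP in the gas phase. How far apart do the two zeros lie? Counted from the complex of the two partners the barrier in electronic energy at B3LYP-D3(BJ)/def2-SVP in the gas phase is 5.3 kcal/mol higher than counted from the separated molecules. One caution: in a basis of this size each partner borrows the other's basis functions once the two are close, which lowers the complex and the transition state by a few kcal/mol against the separated molecules (basis-set superposition).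

Now keep the structures as they are and turn to the level. You have the same saddle point and the same minima, and you recompute only the energies. Level after level on the same structures (the saddle point and the minima on both sides, from B3LYP-D3(BJ)/def2-SVP), the barrier in electronic energy above the separated molecules in the gas phase reads 4.7 kcal/mol at B3LYP-D3(BJ)/def2-SVP, 7.0 kcal/mol at B3LYP-D3(BJ)/def2-TZVP, 6.2 kcal/mol at M06-2X/6-31G(d), 10.3 kcal/mol at ωB97X-D/def2-TZVP and 9.3 kcal/mol at ωB97M-V/def2-TZVP.

How does each entry stand against the level of the geometry? With B3LYP-D3(BJ)/def2-SVP as the reference, B3LYP-D3(BJ)/def2-TZVP//B3LYP-D3(BJ)/def2-SVP gives a barrier, counted from the separated molecules, that is 2.3 kcal/mol higher, in electronic energy in the gas phase. Next, with B3LYP-D3(BJ)/def2-SVP as the reference, M06-2X/6-31G(d)//B3LYP-D3(BJ)/def2-SVP gives a barrier, counted from the separated molecules, that is 1.5 kcal/mol higher, in electronic energy in the gas phase. Last, with B3LYP-D3(BJ)/def2-SVP as the reference, ωB97X-D/def2-TZVP//B3LYP-D3(BJ)/def2-SVP gives a barrier, counted from the separated molecules, that is 5.6 kcal/mol higher, in electronic energy in the gas phase.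

And where does the step lead? The step shows a reaction energy that comes to -68.3 kcal/mol in electronic energy between the minima at the two ends of the path at B3LYP-D3(BJ)/def2-SVP in the gas phase. The calculation gives a reaction energy that comes to -69.7 kcal/mol in electronic energy between the minima at the two ends of the path at ωB97M-V/def2-TZVP//B3LYP-D3(BJ)/def2-SVP in the gas phase.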